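`C/[N:9]=[N+:7](\C)[N-:5]C(=O)CC#N.C[C:8]#[CH:2]`

Start with what the two reactions share. One partner in both is `C/[N:9]=[N+:7](\C)[N-:5]C(=O)CC#N`, an open chain of three nitrogens: N9 is doubly bonded to N7, N7 carries the formal plus charge, and N5 carries the formal minus charge and an acyl group that ends in a cyano group. The other partner in both is an alkyne with a hydrogen on C2 and a substituent on C8. Written out for the methyl member, the reaction is `C/[N:9]=[N+:7](\C)[N-:5]C(=O)CC#N.C[C:8]#[CH:2]>>C[N:9]1[N:7](C)[N:5](C(=O)CC#N)[CH:2]=[C:8]1C`.

What has to happen? Two bonds form, N9-C8 and N5-C2. N9-N7 drops to a single bond, and C8-C2 drops to a double bond. The product is a ring of five atoms.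

Now the one change. The methyl member starts from `C[C:8]#[CH:2]`, the methylthio member from `CS[C:8]#[CH:2]`. The group that varies sits directly on C8, an atom that gains a bond. So you have two questions. What does this swap do to the barrier? And what do you find at each of the two new bonds?

One convention for what comes next: unless something else is named, an energy here is an electronic energy at ωB97M-V/def2-TZVP on geometries from B3LYP-D3(BJ)/def2-SVP in the gas phase, and a barrier is counted from the separated molecules. How high are the two barriers? In the calculation, from the methyl member to the methylthio member the barrier in electronic energy above the separated molecules at ωB97M-V/def2-TZVP//B3LYP-D3(BJ)/def2-SVP in the gas phase goes down by 4.0 kcal/mol, from 13.5 kcal/mol to 9.5 kcal/mol.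

Now look at each transition state. The group stands on C8. The bond to ask about is N9-C8. In the optimised structures, N9-C8 at the transition state of the methyl member, 2.17 Å, is shorter than that bond at the transition state of the methylthio member, 2.22 Å.

And the other new bond, on C2? Inside each structure, set N9-C8 beside N5-C2. N9-C8 at the transition state of the methyl member, 2.17 Å, is longer than N5-C2, 2.12 Å, and N9-C8 at the transition state of the methylthio member, 2.22 Å, is longer than N5-C2, 2.09 Å.

How far has each new bond come? For that you need bond orders, and bond orders are Wiberg bond orders in the IAO basis, at B3LYP-D3(BJ)/def2-SVP. At the transition state of the methyl member, N5-C2 and N9-C8 are about equally far along. Across the pair, the two members are about the same in the share of its change in bond order that N9-C8 has made and the share of its change in bond order that N5-C2 has made, all at the transition state.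

Where on the path do these structures lie? The transition state is early in both members.

Where does the step end? You reach the ring, `CC1=CN(C(=O)CC#N)N(C)N1C` for the methyl member and `CSC1=CN(C(=O)CC#N)N(C)N1C` for the methylthio member. On the computed energies, the reaction energy in electronic energy between the separate, relaxed molecules of the two sides at ωB97M-V/def2-TZVP//B3LYP-D3(BJ)/def2-SVP in the gas phase for the methyl member, -60.8 kcal/mol, is higher than that for the methylthio member, -63.0 kcal/mol.

How far does the effect hang on the method? Set this pair beside the barriers above: the barrier in electronic energy above the separated molecules at B3LYP-D3(BJ)/def2-SVP in the gas phase for the methyl member, 7.9 kcal/mol, is higher than that for the methylthio member, 3.9 kcal/mol.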